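How far does a calculated barrier depend on the kind of calculation for a step like this one, and what do I allow for the next step of its kind?

Look first at the groups on the reacting atoms in the drawing: `[H]/N=[C:1](/C)[O:8]C/[CH:4]=[C:2](/C)O>>[H]/N=[C:1](/C)[C@:2](C)(O)[C@@H:4]1C[O:8]1`. The steps of one class all share one pattern of changing bonds between the same elements; in this step a carbon-carbon bond forms, a carbon-oxygen bond forms, a carbon-oxygen bond breaks and a carbon-carbon double bond becomes a single bond; the members are steps that start from one molecule, taken from a public data set and computed anew. For the class it counts which bonds change and which of them share an atom, nothing else in the molecule; no member has more than 10 non-hydrogen atoms.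

The reactant is one open chain. C1 is an imine carbon: it carries a doubly bonded nitrogen with its hydrogen, a methyl group and O8. O8 links C1 to a methylene carbon, and that methylene carbon is joined to C4. C4 bears one hydrogen and is doubly bonded to C2, and C2 bears a methyl group and a hydroxyl group. These two carbons and the hydroxyl group make up an enol.

In this one step, C1-O8 breaks and C4-O8 forms, which passes O8 from C1 to C4. C1-C2 forms, and C2-C4 drops to a single bond. The product holds a new three-membered ring, closed by O8, C4 and the methylene carbon. C1 now bears C2 in place of O8, C2 now bears C1 beside its methyl and hydroxyl groups and C4, and both C2 and C4 are stereocentres as drawn.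

Electronic energies in the gas phase, barriers from the minimum at the reactant end of the path; both levels on geometries from B3LYP-D3(BJ)/def2-SVP. 85.2 kcal/mol at B3LYP/def2-SVP, 82.0 kcal/mol at B3LYP-D3(BJ)/def2-SVP: this step's barrier moves by -3.2 kcal/mol between the two. The class's own record, 125 steps computed alike: a median move of -0.6 kcal/mol, eight of ten from -1.5 kcal/mol to +0.1 kcal/mol: this step lies under the lower end of that span. A median move of -0.6 kcal/mol is less than the scatter around it: the allowance counts for more than the median; for a next step of this class computed alike, add the class's median to its barrier at B3LYP/def2-SVP and allow 0.9 kcal/mol either way for the barrier at B3LYP-D3(BJ)/def2-SVP: the sum lay that near in eight of ten or more of the steps counted. Left as it stands, this step's 85.2 kcal/mol at B3LYP/def2-SVP lies 3.2 kcal/mol from its barrier at B3LYP-D3(BJ)/def2-SVP; with the median added the sum reads 84.6 kcal/mol and misses by 2.6 kcal/mol: outside the allowance. The 125 steps counted include this step.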